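`[OH+]=C([C:7](F)=[CH2:1])[C:8](F)=[CH2:3]`

Which of the bonds C1-C3, C1-C7 and C8-C3 are made, and which are broken, in `[OH+]=C([C:7](F)=[CH2:1])[C:8](F)=[CH2:3]>>OC1=[C:8](F)[CH2:3][CH2:1][C+:7]1F`?

As drawn, from left to right, this step is a Nazarov cyclisation.

What stands on the left side? It is a ketone protonated on its oxygen, and the positive formal charge is drawn on that oxygen. The carbon that bears this oxygen has no label of its own. It is bound to C7 on one side and to C8 on the other. C7 is doubly bonded to C1, and C8 is doubly bonded to C3. The molecule therefore has two arms, and each of them ends in a methylene group.

What do the reacting atoms carry? C7 and C8 each bear one fluorine atom, and each stands next to the carbon that bears the oxygen. C1 and C3 are the methylene ends: each bears two hydrogens and no other group. The two arms carry the same groups, so the left side, as drawn, has two equivalent halves of the chain.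

What stands on the right side? It is a ring of five carbons, and all five carbons of the left side belong to it. Going round, the ring runs from the carbon that bears the oxygen to C8, then C3, then C1, then C7, and back. The oxygen is now singly bound and forms a hydroxyl group, and its hydrogen has stayed on it. The ring's one drawn double bond joins the hydroxyl-bearing carbon to C8, which still holds its fluorine. The positive formal charge is now drawn on C7, which also still holds its fluorine. C1 and C3 are both methylene groups of the ring.

Which bonds change, then? C1-C3 forms: it is the one new bond, and it joins the two methylene ends. C1-C7 drops to a single bond. C8-C3 drops to a single bond. Does any atom leave? None does: both sides hold the same atoms, and the drawn structures show a bond that closes the chain into a ring and nothing that breaks away.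

How far a bond has come means the share that it has made of its change in Wiberg bond order between the path's two ends; energies are electronic, at B3LYP-D3(BJ)/def2-SVP, in the gas phase, counted from the minimum at the reactant end of the path. 15.7 kcal/mol is the barrier, -21.4 kcal/mol the reaction energy. The saddle point has C1-C3 at 2.29 Å (bond order 0.38).

35%: so far the forming bond has come at the saddle point; over 134 steps of the class, computed alike, the median is 40%, and the middle eight tenths run from 33% to 50%: this step lies inside that span. Up to a reaction energy of -5.8 kcal/mol, their median, these steps make up the half with the lower reaction energies, with saddle points at a median of 36%; the other half at 46%: in this class the bonds have come less far at the saddle points of the steps with the lower reaction energies; this step is of the half with the lower reaction energies. Taken class by class, 154 classes computed alike: the classes' saddle points lie at a median of 26% in the third with the most downhill median reaction energies (-108.0 kcal/mol to -35.0 kcal/mol), 39% in the middle third, 51% in the third at the uphill end (-10.0 kcal/mol to +38.3 kcal/mol); this step's class, at -5.8 kcal/mol, belongs to the last third; for related steps textbooks know this direction, the more downhill the earlier the saddle point, as the Hammond postulate. Within 10 points of the median of this step's class: there lie eight of ten or more of its steps, and so much a next step of the class has to allow for; less far the lower that next step's reaction energy.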